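Four bonds change their connectivity in `C[C@H]1[C@@H:9]([C:6]#[N:3])[C@H:5]1[CH3:7]>>C[C@H]1[CH:9]=[C:6]=[N:3][CH2:7][CH2:5]1`. The reactant is a cyclopropane that bears two methyl groups and a cyano group; the product is a six-membered ring that holds a cumulated carbon-carbon-nitrogen unit. C5-H7 and C7-N3 form, while C7-H7 and C5-C9 break.

In the order reactant end of the path, transition state, product end, the bonds that change have these Wiberg orders (IAO basis, at B3LYP-D3(BJ)/def2-SVP): C5-H7 0.00, 0.55, 0.95; C7-N3 0.00, 0.18, 0.94; C7-H7 0.96, 0.36, 0.00; C5-C9 0.92, 0.23, 0.01; C6-N3 2.85, 2.57, 2.01; C9-C6 1.08, 1.34, 1.79. C5-C9 is the ring bond between the carbon that carries the cyano group and the carbon that carries the reacting methyl group, and C7-N3 joins that methyl carbon to the nitrile nitrogen; at the transition state C5-C9, which breaks, has gone through 76% of its change in bond order, the most among the bonds that form or break, and C7-N3, which forms, through 19%, the least. In the mode that belongs to the single imaginary frequency of 1158i cm-1 at the transition state, C7-H7 has the largest share of the stretching of the four forming and breaking bonds: 68%.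

Atom by atom, the IAO charge, at B3LYP-D3(BJ)/def2-SVP, in e at the reactant end of the path, the transition state, the product end: H7 0.14, 0.23, 0.13; C7 -0.39, -0.24, -0.13; N3 -0.25, -0.33, -0.26; C6 0.12, 0.12, 0.18; C9 -0.18, -0.34, -0.30; C5 -0.09, -0.18, -0.26. C9 is the cyclopropane carbon next to the nitrile carbon C6, and among the named atoms C9 has become more negative by 0.16 e on the way to the transition state, more than any other. C7 is the methyl carbon that becomes the methylene group beside nitrogen in the product ring, and on the way to the transition state C7 has become more positive by 0.15 e: the largest such shift among the named atoms. The Wiberg orders of an atom's own changing bonds, summed at the reactant end of the path, then at the transition state, then at the product end: C9 (C5-C9 and C9-C6): 2.00, 1.57, 1.80, with its lowest value at the transition state; C7 (C7-N3 and C7-H7): 0.96, 0.54, 0.94, with its lowest value at the transition state. For this hydrogen transfer with ring opening and ring closure through a ring of six reacting atoms, the calculation gives a barrier in electronic energy above the minimum at the reactant end of the path at ωB97M-V/def2-TZVP//B3LYP-D3(BJ)/def2-SVP in the gas phase that comes to 83.8 kcal/mol.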